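Take the step as drawn: `[N-:8]=[N+:5]=[O:6].C[C:9]#[C:7]c1ccccc1F>>C[c:9]1[o:6][n:5][n:8][c:7]1-c1ccccc1F`. In the alkyne, C9 carries a methyl group and C7 carries an ortho-fluorophenyl ring. In nitrous oxide, N5 stands in the middle, with O6 at one end and N8 at the other. As drawn, from left to right, this step is a 1,3-dipolar cycloaddition of nitrous oxide to an alkyne. Two bonds must form, O6-C9 and N8-C7. The product is a five-membered ring.

What should the climb cost? The forecaster reasoned that nitrous oxide would be a reluctant partner. It thought that the molecule had a large stabilization and low-lying frontier orbitals, poorly matched to a simple alkyne. It also argued that the molecule would have to bend appreciably to reach the cyclic transition state. The forecaster judged the net effect of the ortho-fluorine to be small.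

And where should the step end? The forecaster reasoned that two new sigma bonds in place of two pi bonds would favour a downhill reaction. It argued that the weak nitrogen-oxygen single bond and the lost stabilization of the dipole would cost a good deal. The forecaster concluded that the step should be clearly but not strongly exothermic.

Before any number can mean anything, one must ask which energy is counted, and from where. The convention is this: what follows is electronic energy at ωB97M-V/def2-TZVP on geometries from B3LYP-D3(BJ)/def2-SVP in the gas phase, with each barrier counted from the separated molecules, wherever nothing else is named. The calculation finds a barrier of 30.2 kcal/mol above the separated molecules, in electronic energy at ωB97M-V/def2-TZVP//B3LYP-D3(BJ)/def2-SVP in the gas phase. For the height of this climb, the blind forecast of 32.0 kcal/mol for the barrier in electronic energy above the separated molecules at ωB97M-V/def2-TZVP//B3LYP-D3(BJ)/def2-SVP in the gas phase proved 1.8 kcal/mol too high, which counts as a hit.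

Is bare electronic energy the right thing to quote? Zero-point energy enters next, with a barrier of 30.7 kcal/mol above the separated molecules, in electronic energy with zero-point energy at ωB97M-V/def2-TZVP//B3LYP-D3(BJ)/def2-SVP in the gas phase. Enthalpy brings a barrier of 30.1 kcal/mol above the separated molecules, in enthalpy at ωB97M-V/def2-TZVP//B3LYP-D3(BJ)/def2-SVP in the gas phase.

The free energy of activation is the free-energy difference between the transition state and the starting point, the enthalpy of activation less temperature times the entropy of activation. Here the saddle point stands at a barrier of 41.9 kcal/mol above the separated molecules, in free energy (harmonic, 1 atm) at ωB97M-V/def2-TZVP//B3LYP-D3(BJ)/def2-SVP in the gas phase. The treatment of low modes brings a barrier of 42.1 kcal/mol above the separated molecules, in free energy (low modes after Grimme, 1 atm) at ωB97M-V/def2-TZVP//B3LYP-D3(BJ)/def2-SVP in the gas phase. A change of standard state yields a barrier of 40.0 kcal/mol above the separated molecules, in free energy (harmonic, 1 M) at ωB97M-V/def2-TZVP//B3LYP-D3(BJ)/def2-SVP in the gas phase. The same change with the low-mode treatment yields a barrier of 40.2 kcal/mol above the separated molecules, in free energy (low modes after Grimme, 1 M) at ωB97M-V/def2-TZVP//B3LYP-D3(BJ)/def2-SVP in the gas phase.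

Must the count start from the separated pair at all? The two partners also form a complex, and from there the calculation places a barrier of 33.9 kcal/mol above the complex of the two partners, in electronic energy at ωB97M-V/def2-TZVP//B3LYP-D3(BJ)/def2-SVP in the gas phase. On that zero, free energy shows a barrier of 36.7 kcal/mol above the complex of the two partners, in free energy (harmonic, 1 atm) at ωB97M-V/def2-TZVP//B3LYP-D3(BJ)/def2-SVP in the gas phase. The low-mode treatment shows a barrier of 35.4 kcal/mol above the complex of the two partners, in free energy (low modes after Grimme, 1 atm) at ωB97M-V/def2-TZVP//B3LYP-D3(BJ)/def2-SVP in the gas phase.

How far apart do the two zeros lie on the geometry's own level? Counted from the complex of the two partners the barrier in electronic energy at B3LYP-D3(BJ)/def2-SVP in the gas phase is 5.2 kcal/mol higher than counted from the separated molecules. The depth of the complex is no sharp number here: in a double-zeta basis close partners borrow each other's basis functions, and that lowers both the complex and the transition state by a few kcal/mol against the separated molecules.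

What remains is where the step leads. The path ends with a reaction energy of -40.5 kcal/mol between the minima at the two ends of the path, in electronic energy at ωB97M-V/def2-TZVP//B3LYP-D3(BJ)/def2-SVP in the gas phase. Beside it stands a reaction energy of -36.8 kcal/mol between the minima at the two ends of the path, in electronic energy at B3LYP-D3(BJ)/def2-SVP in the gas phase. The two sides also show a reaction energy of -44.2 kcal/mol between the separate, relaxed molecules of the two sides, in electronic energy at ωB97M-V/def2-TZVP//B3LYP-D3(BJ)/def2-SVP in the gas phase. The blind forecast of -24.0 kcal/mol for the reaction energy in electronic energy between the separate, relaxed molecules of the two sides at ωB97M-V/def2-TZVP//B3LYP-D3(BJ)/def2-SVP in the gas phase proved 20.2 kcal/mol too high.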